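`C=[C:9]1/[C:6](=[C:7](\N)O)C[CH2:5]1`

Student: If a paper quotes a barrier for this rearrangement, how much does the number depend on the level named beside it?

Tutor: Look at the atoms where the bonds change: C5, C6, C7 and C9, which at the saddle point form a ring of four reacting atoms. The reactant is `C=[C:9]1/[C:6](=[C:7](\N)O)C[CH2:5]1`. As drawn, it has a four-membered carbon ring in which C9 carries a methylene group outside the ring and C6 carries a double bond to C7, the carbon that bears the amino and hydroxyl groups. C5 is a ring methylene joined to C9. The product is `C=[C:9]1[C@:7](N)(O)[C:6]12C[CH2:5]2`. To get there, C5-C9 breaks and C5-C6 forms, so that C5 now closes a three-membered ring at C6. C7-C9 forms as well, which closes a new three-membered ring, and C7-C6 drops to a single bond. C6 ends up as the spiro carbon shared by both rings.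

The saddle point and the minima on both sides of it were optimised at B3LYP-D3(BJ)/def2-SVP, and every other level here is a single point on those structures. A convention is needed at this point: unless something else is named, an energy here is an electronic energy at B3LYP-D3(BJ)/def2-SVP in the gas phase, and a barrier is counted from the minimum at the reactant end of the path.

Two questions are open. What does the dispersion term do to the barrier? What does a change to the third level do to it?

On the dispersion term, at B3LYP-D3(BJ)/def2-SVP, in electronic energy, the D3(BJ) dispersion term moves the barrier, counted from the minimum at the reactant end of the path, by 0.1 kcal/mol, which counts as about the same. For the third level, set against B3LYP-D3(BJ)/def2-SVP, ωB97M-V/def2-TZVP//B3LYP-D3(BJ)/def2-SVP lowers the barrier, counted from the minimum at the reactant end of the path, by 4.8 kcal/mol, both in electronic energy in the gas phase.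

Now the barriers themselves, taken level by level: keeping the structures of the saddle point and of the minima on both sides as B3LYP-D3(BJ)/def2-SVP gave them, the barrier in electronic energy above the minimum at the reactant end of the path in the gas phase is 90.3 kcal/mol at B3LYP-D3(BJ)/def2-SVP, 90.2 kcal/mol at B3LYP/def2-SVP and 85.5 kcal/mol at ωB97M-V/def2-TZVP.

How does the product minimum stand against the reactant minimum? The geometry's own level has a reaction energy of 35.8 kcal/mol in electronic energy between the minima at the two ends of the path at B3LYP-D3(BJ)/def2-SVP in the gas phase. Leaving the dispersion term out yields a reaction energy of 35.2 kcal/mol in electronic energy between the minima at the two ends of the path at B3LYP/def2-SVP//B3LYP-D3(BJ)/def2-SVP in the gas phase. The third level returns a reaction energy of 32.6 kcal/mol in electronic energy between the minima at the two ends of the path at ωB97M-V/def2-TZVP//B3LYP-D3(BJ)/def2-SVP in the gas phase.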